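`CC(=O)[N-:5][N+:3](C)=[CH2:2].Clc1ccc([C:8]#[CH:7])cc1>>CC(=O)[N:5]1[N:3](C)[CH2:2][C:8](c2ccc(Cl)cc2)=[CH:7]1`

`CC(=O)[N-:5][N+:3](C)=[CH2:2].N#CC[C:8]#[CH:7]>>CC(=O)[N:5]1[N:3](C)[CH2:2][C:8](CC#N)=[CH:7]1`

Taken from left to right as drawn, each of the two reactions is a 1,3-dipolar cycloaddition of an azomethine imine to an alkyne.

Both reactions have the same molecule on the left-hand side, `[CH2:2]=[N+:3](C)[N-:5]C(C)=O`, an azomethine imine. In it, N3 bears a positive formal charge and a methyl group and is double-bonded to the methylene carbon C2. N5 is bonded to N3, bears a negative formal charge and carries an acetyl group. The second molecule on the left-hand side of each reaction is a terminal alkyne with the triple bond C8-C7, where C7 bears the hydrogen and C8 bears the varied group. The right-hand side of each reaction is one molecule without formal charges, built around a five-membered ring of N5, N3, C2, C8 and C7. It has two bonds that the left-hand side lacks, C2-C8 and N5-C7, and these two bonds close the ring. None of the bonds between the labelled atoms is gone: C2-N3 drops to a single bond, and C8-C7 is a double bond on the right-hand side. The one group changed from one member to the other stands on C8: a 4-chlorophenyl group in the 4-chlorophenyl member, a cyanomethyl group in the cyanomethyl member. On the left-hand side it sits directly on an alkyne carbon whose bonds change; on the right-hand side it sits on the same atom, now a ring carbon bonded to C2 and C7. In the 4-chlorophenyl member, the chlorine stands on the ring position opposite the attachment to C8; in the cyanomethyl member, a methylene carbon separates C8 from the cyano group.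

Both reaction energies are defined alike: the difference between the separate, relaxed molecules of the two sides, with the left-hand side subtracted; only the medium changes; the reaction energies stay electronic and at B3LYP-D3(BJ)/def2-SVP; reaction energies are ranked with their signs, the more negative being the lower, and not ranked at 1.0 kcal/mol or less apart; in the solvent model no structure is relaxed again: reactants and products stand as optimised in the gas phase. For the reaction energy in the gas phase the calculation returns -66.2 kcal/mol for the 4-chlorophenyl member and -67.9 kcal/mol for the cyanomethyl member; the two differ by 1.7 kcal/mol, with the cyanomethyl member the lower. The 4-chlorophenyl member has a reaction energy of -62.6 kcal/mol in a conductor-like polarizable continuum model of acetonitrile, the cyanomethyl member one of -63.5 kcal/mol: a difference of 0.9 kcal/mol, too close to call. On paper, the cyanomethyl member's reaction forwards and the 4-chlorophenyl member's backwards add up to an exchange, whose energy is the cyanomethyl member's reaction energy less the 4-chlorophenyl member's. The step from the gas phase to the conductor-like model of acetonitrile changes the reaction energy of the 4-chlorophenyl member by +3.6 kcal/mol and that of the cyanomethyl member by +4.4 kcal/mol; the difference reads -1.7 kcal/mol in the gas phase and -0.9 kcal/mol in the conductor-like model of acetonitrile and so changes by 0.8 kcal/mol. From 257 reactions of this class 263 pairs were formed and counted: a reaction energy shifts by 5.7 kcal/mol in the median, a difference by 0.6 kcal/mol (sizes only); eight in ten differences change by 1.3 kcal/mol at most; a lower member can be named in the gas phase in 197 pairs: in the conductor-like model of acetonitrile the same member is lower in 179, the other in none, and the call is too close in 18; this pair is one of the pairs counted for the class. In the case of one more pair from this class, estimate the difference in the conductor-like model of acetonitrile by the one in the gas phase; eight times out of ten the two lie within 1.3 kcal/mol; of the 197 ranked pairs the ranking survives in 179; for a single reaction energy the median shift is 5.7 kcal/mol: at least twice a difference's 0.6 kcal/mol; whether the continuum model is right in itself, these counts do not say. This pair's own difference changes by 0.8 kcal/mol between the two settings, within the rule's 1.3 kcal/mol; in the gas phase the lower reaction energy belongs to the cyanomethyl member; in the conductor-like model of acetonitrile the call is too close.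

How often such an estimate holds was counted on some computed cases of the class; for further cases it may hold less often.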